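`C/[N:7]=[CH:5]/[O:1][C:8](=O)c1c(F)c(F)c(F)c(F)c1F>>C[N:7]([CH:5]=[O:1])[C:8](=O)c1c(F)c(F)c(F)c(F)c1F`

`C/[N:7]=[CH:5]/[O:1][CH:8]=O>>C[N:7]([CH:5]=[O:1])[CH:8]=O`

Each of the two reactions drawn here, read from left to right, is a Mumm rearrangement.

The single change between the two structures is the group on C8: a pentafluorophenyl ring in the pentafluorophenyl member, a hydrogen atom in the hydrogen member. Everything else in the two drawings is identical. The backbone of each reactant is an open chain. A methyl group stands on N7, N7 is double-bonded to C5, C5 carries one hydrogen and a single bond to O1, and O1 is bonded to C8. C8 is a carbonyl carbon, with its own doubly bonded oxygen besides O1 and the varied group. In the pentafluorophenyl member that group is a six-membered carbon ring joined to C8 through one ring carbon, and each of the five other ring carbons bears a fluorine. In both reactions the new bond N7-C8 forms and O1-C8 breaks. C5-O1 rises to a double bond, and C5-N7 drops to a single bond. The varied group sits directly on C8, the atom at which one bond forms and one breaks. Each product is an imide: N7 carries the methyl group, C5 and C8, C5 is a formyl carbon with O1 as its carbonyl oxygen, and C8 remains a carbonyl carbon bearing the varied group.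

The geometries come from B3LYP-D3(BJ)/def2-SVP for both levels; a barrier means, for both members, the height above the reactant at its lowest located minimum; every barrier below is an electronic energy in the gas phase; gaps of 1.0 kcal/mol or less are left uncalled.

At B3LYP-D3(BJ)/def2-SVP, the pentafluorophenyl member has a barrier of 21.0 kcal/mol and the hydrogen member one of 22.8 kcal/mol: the pentafluorophenyl member has the lower one, by 1.8 kcal/mol.

At ωB97M-V/def2-TZVP one finds a barrier of 22.2 kcal/mol for the pentafluorophenyl member and of 23.8 kcal/mol for the hydrogen member; the pentafluorophenyl member's is the lower by 1.6 kcal/mol.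

Going from B3LYP-D3(BJ)/def2-SVP to ωB97M-V/def2-TZVP, the barrier of the pentafluorophenyl member moves by +1.2 kcal/mol, that of the hydrogen member by +1.0 kcal/mol; the gap between the two, counted as the hydrogen member's barrier less the pentafluorophenyl member's, changes from +1.8 kcal/mol to +1.6 kcal/mol, by 0.2 kcal/mol.

Across 136 counted pairs of 109 reactions in this class, barriers move by 1.9 kcal/mol in the median, gaps by 0.5 kcal/mol, each taken without its sign; in eight of ten pairs the gap moves by 0.9 kcal/mol at most; the order that is called at B3LYP-D3(BJ)/def2-SVP, in 70 pairs, stands at ωB97M-V/def2-TZVP in 63, is turned round in none and is too close to call in 7; the count holds this pair too.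

Where a further pair of the class comes in, the gap at B3LYP-D3(BJ)/def2-SVP stands for the gap at ωB97M-V/def2-TZVP, give or take 0.9 kcal/mol in eight cases of ten; a barrier by itself moves by 1.9 kcal/mol in the median, at least twice as far as a gap (0.5 kcal/mol); these numbers leave aside how near either level comes to the truth.

Here the gap moves by 0.2 kcal/mol and so lies within the 0.9 kcal/mol that eight of ten keep; the order of the two holds, with the pentafluorophenyl member the lower at B3LYP-D3(BJ)/def2-SVP as at ωB97M-V/def2-TZVP.

How often such an estimate holds was counted on some computed cases of the class; for further cases it may hold less often.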